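What could the forecaster see? Only the structures, the bonds that change and the question asked. It saw no number of the calculation. I begin from the same drawing.

The step as drawn is `COc1cccc(-c2cccc[n:1]2)c1.[CH2:4]1[O:7][O:8]1>>COc1cccc(-c2cccc[n+:1]2[O-:7])c1.[CH2:4]=[O:8]`. As drawn, from left to right, this step is an oxidation of a pyridine at nitrogen to its N-oxide by a dioxirane. Partner A is `COc1cccc(-c2cccc[n:1]2)c1`, which bears N1, and partner B is `[CH2:4]1[O:7][O:8]1`, which bears C4, O7 and O8.

I read the drawing slowly. N1 is the nitrogen of a six-membered ring. The carbon next to N1 carries a second ring, and that ring bears a methoxy group. Partner B is a three-membered ring of C4, O7 and O8. One bond forms: N1-O7. Two bonds break: O7-O8 and O7-C4. O8-C4 rises to a double bond. O7 ends on N1 in `COc1cccc(-c2cccc[n+:1]2[O-:7])c1`, where N1 has a positive formal charge and O7 a negative one. C4 leaves with O8 as `C=O`.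

Now the forecaster's line of thought. The forecaster reasoned that the lone pair on N1 would attack O7 as a nucleophile. It expected this attack to push electron density into the oxygen-oxygen bond. To the forecaster, partner B would be an unusually electrophilic oxidant with a low intrinsic barrier. The forecaster reasoned that the step should run strongly downhill, because a stable carbonyl would form. It concluded that the transition state should come early. At that point O7-O8 should be stretched and still unbroken. O7-C4 should be only slightly elongated, since the carbonyl was expected to form once the oxygen had largely gone over to nitrogen. The forecaster thought the cost in free energy would come mainly from bringing two molecules together. It reasoned that an electronic barrier would come on top, since a pyridine nitrogen should be a weaker nucleophile than an amine.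

I set those expectations down and turn to the calculation. How many stages does the path have? The path runs in one stage.

I take the oxygen-oxygen bond of the ring now. The optimised structures have O7-O8 measuring 1.50 Å at the reactant end of the path and O7-O8 measuring 1.94 Å at the transition state. The forecast of 1.90 Å for O7-O8 came out 0.04 Å too short, which counts as a hit.

Then O7-C4. Along the same path I note O7-C4 measuring 1.38 Å at the reactant end of the path and O7-C4 measuring 1.45 Å at the transition state. For the carbon side of the ring, the forecast of 1.47 Å for O7-C4 came out 0.02 Å too long, which counts as a hit.

What about the new bond? N1-O7 is the one that forms. I write down N1-O7 measuring 1.80 Å and N1-O7 measuring 1.27 Å at the product end of the path.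

Lengths are settled. I want bond orders next. Bond orders are Wiberg bond orders in the IAO basis and charges are IAO charges, at B3LYP-D3(BJ)/def2-SVP. The new bond stands at a bond order of 0.51 for N1-O7 at the transition state. In the ring, the bond order of O7-C4 at the transition state, 0.84, is larger than that of O7-O8, 0.44. The bond that stays with C4 has a bond order of 1.16 for O8-C4 at the transition state.

How far has each bond come? N1-O7 has covered 40% of the way to its product bond order. O7-O8 has covered 55% of the way to its product bond order. O7-C4 has covered 12% of the way to its product bond order. Along the path O7-C4 lags behind O7-O8. The three forming and breaking bonds have made 36% of their change in bond order on average at the transition state. Now the overall look of the step: the blind forecast that the transition state would be early holds: this is an early transition state.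

Does charge move between the partners? Partner A has given up 0.47 e of charge at the transition state, and partner B has taken up 0.47 e of charge at the transition state.

I turn to energy, and I fix the convention here. Unless something else is named, barriers are counted from the separated molecules and given in free energy (low modes after Grimme, 1 M), in the gas phase, at ωB97M-V/def2-TZVP//B3LYP-D3(BJ)/def2-SVP.

Which orbitals face each other? One pairing uses the HOMO of partner A at -6.0 eV at B3LYP-D3(BJ)/def2-SVP and the LUMO of partner B at -0.8 eV at B3LYP-D3(BJ)/def2-SVP. The other pairing uses the HOMO of partner B at -7.6 eV at B3LYP-D3(BJ)/def2-SVP and the LUMO of partner A at -1.4 eV at B3LYP-D3(BJ)/def2-SVP. The gap from the HOMO of partner B to the LUMO of partner A at B3LYP-D3(BJ)/def2-SVP, 6.2 eV, is larger than the gap from the HOMO of partner A to the LUMO of partner B at B3LYP-D3(BJ)/def2-SVP, 5.2 eV.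

Which partner pays for the shape of the transition state? The electronic distortion energy of partner A at B3LYP-D3(BJ)/def2-SVP in the gas phase, 3.1 kcal/mol, is smaller than that of partner B, 31.4 kcal/mol. The two distorted partners then meet with an electronic interaction energy of -30.7 kcal/mol between the two distorted partners at the transition state at B3LYP-D3(BJ)/def2-SVP in the gas phase. The 3.1 kcal/mol of electronic energy to distort partner A, the 31.4 kcal/mol of electronic energy to distort partner B and the electronic interaction energy of -30.7 kcal/mol between them add up to the barrier of 3.8 kcal/mol in electronic energy above the separated molecules at B3LYP-D3(BJ)/def2-SVP in the gas phase.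

I still need the two ends of the step. Between them the calculation gives a reaction energy of -25.5 kcal/mol at ωB97M-V/def2-TZVP//B3LYP-D3(BJ)/def2-SVP in the gas phase, in free energy (low modes after Grimme, 1 M), between the separate, relaxed molecules of the two sides.

One question remains: how high is the climb in free energy? The answer is a barrier of 28.4 kcal/mol at ωB97M-V/def2-TZVP//B3LYP-D3(BJ)/def2-SVP in the gas phase, in free energy (low modes after Grimme, 1 M), above the separated molecules. The blind forecast of 18.0 kcal/mol for the barrier in free energy (low modes after Grimme, 1 M) above the separated molecules at ωB97M-V/def2-TZVP//B3LYP-D3(BJ)/def2-SVP in the gas phase came out 10.4 kcal/mol too low.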